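`[CH2:4]=[CH:6][CH:1]=[CH2:8].O=C1CCC[C:3](Cl)=[CH:2]1`

Notes to self on what "the barrier" means for this cycloaddition. Bonds to track: C4-C2 forms and C8-C3 forms, joining the two ends of the diene `[CH2:4]=[CH:6][CH:1]=[CH2:8]` to the ring alkene of `O=C1[CH:2]=[C:3](Cl)CCC1`. Inside the diene, C4-C6 drops to a single bond and C1-C8 drops to a single bond, while C6-C1 rises to a double bond. In the enone, C2-C3 drops to a single bond. C3 carries the chlorine and C2 sits next to the carbonyl carbon. The reacting atoms close a ring of six at the transition state, and the geometry is the exo one. The product is `O=C1CCC[C@]2(Cl)CC=CC[C@H]12`.

Questions for later: how high is the saddle point? Which kind of energy is meant when a height is quoted? From which starting point is it counted?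

Convention, stated once: what follows is electronic energy at ωB97M-V/def2-TZVP on geometries from B3LYP-D3(BJ)/def2-SVP in the gas phase wherever nothing else is named, with each barrier counted from the separated molecules. On that footing the saddle point stands at a 24.8 kcal/mol barrier in electronic energy above the separated molecules at ωB97M-V/def2-TZVP//B3LYP-D3(BJ)/def2-SVP in the gas phase.

Now walk through the kinds of energy, same saddle point throughout. With vibrations in their ground state included, the calculation has a 26.5 kcal/mol barrier in electronic energy with zero-point energy above the separated molecules at ωB97M-V/def2-TZVP//B3LYP-D3(BJ)/def2-SVP in the gas phase. The thermal step comes next, and there I get a 25.6 kcal/mol barrier in enthalpy above the separated molecules at ωB97M-V/def2-TZVP//B3LYP-D3(BJ)/def2-SVP in the gas phase. After that, the reaction comes out with a 39.6 kcal/mol barrier in free energy (harmonic, 1 atm) above the separated molecules at ωB97M-V/def2-TZVP//B3LYP-D3(BJ)/def2-SVP in the gas phase. The free energy of activation is the free energy of the transition state minus that of the chosen reference, and it is the quantity that enters the rate expression. How large is that step on the geometry level itself? There, going from electronic energy to free energy (harmonic, 1 atm) at B3LYP-D3(BJ)/def2-SVP in the gas phase raises the barrier, counted from the separated molecules, by 14.8 kcal/mol. Treating the soft vibrations differently leaves a 40.0 kcal/mol barrier in free energy (low modes after Grimme, 1 atm) above the separated molecules at ωB97M-V/def2-TZVP//B3LYP-D3(BJ)/def2-SVP in the gas phase. Changing the standard state of the harmonic value leads to a 37.7 kcal/mol barrier in free energy (harmonic, 1 M) above the separated molecules at ωB97M-V/def2-TZVP//B3LYP-D3(BJ)/def2-SVP in the gas phase. With both changes applied, the result is a 38.1 kcal/mol barrier in free energy (low modes after Grimme, 1 M) above the separated molecules at ωB97M-V/def2-TZVP//B3LYP-D3(BJ)/def2-SVP in the gas phase.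

Second axis: the starting point of the count. The two partners also form a complex ahead of the saddle point, and that complex is a legitimate zero of its own. Counted from there, the computed climb is a 27.0 kcal/mol barrier in electronic energy above the complex of the two partners at ωB97M-V/def2-TZVP//B3LYP-D3(BJ)/def2-SVP in the gas phase. The free-energy counterpart from the same zero is a 32.0 kcal/mol barrier in free energy (harmonic, 1 atm) above the complex of the two partners at ωB97M-V/def2-TZVP//B3LYP-D3(BJ)/def2-SVP in the gas phase. How far apart do the two zeros lie on the geometry level? The answer: counted from the complex of the two partners the barrier in electronic energy at B3LYP-D3(BJ)/def2-SVP in the gas phase is 3.6 kcal/mol higher than counted from the separated molecules. One caution: in a basis of this size each partner borrows the other's basis functions once the two are close, which lowers the complex and the transition state by a few kcal/mol against the separated molecules (basis-set superposition).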